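On seeing `CO[C@H:4]1[CH:8]=[C:2](C[Si](C)(C)C)[C:9]1=O>>CO/[CH:4]=[CH:8]/[C:2](C[Si](C)(C)C)=[C:9]=O`, the forecaster reasoned that the four-membered ring would open with a net release of energy. As drawn, from left to right, this step is an electrocyclic ring opening of a cyclobutenone to a vinylketene. The ring of the reactant holds four carbons: C9 bears the carbonyl oxygen, C4 bears the methoxy group, C2 bears the trimethylsilylmethyl group, and C2 and C8 share the ring double bond. C9-C4 breaks. C4-C8 rises to a double bond, C2-C8 drops to a single bond, and C9-C2 rises to a double bond, which leaves the ketene at C2 and C9.

The forecaster expected the loss of the ring and the gain of a conjugated ketene to make the step exothermic. It concluded that the transition state should come early, with C9-C4 moderately stretched. The methoxy group on C4 should rotate outward during the opening, and the forecaster judged this the favoured sense of rotation. The forecaster reasoned that this outward turn should lower the barrier relative to the unsubstituted ring. The trimethylsilylmethyl group on C2 was thought to ease the opening slightly, because it should stabilise the developing ketene terminus. The forecaster argued that the carbonyl at C9 should help as well, since the breaking bond would stand next to a carbon whose pi system would take part. The forecaster concluded that all three groups should pull the barrier down.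

Barriers are counted from the reactant at its lowest located minimum; unless something else is named they are given in electronic energy, in the gas phase, at ωB97M-V/def2-TZVP//B3LYP-D3(BJ)/def2-SVP. The climb to the transition state comes out as a 27.3 kcal/mol barrier in electronic energy above the reactant at its lowest located minimum at ωB97M-V/def2-TZVP//B3LYP-D3(BJ)/def2-SVP in the gas phase. The blind forecast of 23.0 kcal/mol for the barrier in electronic energy above the reactant at its lowest located minimum at ωB97M-V/def2-TZVP//B3LYP-D3(BJ)/def2-SVP in the gas phase came out 4.3 kcal/mol too low. The step as a whole ends with a reaction energy in electronic energy between the separate, relaxed molecules of the two sides at ωB97M-V/def2-TZVP//B3LYP-D3(BJ)/def2-SVP in the gas phase that comes to 2.0 kcal/mol. On this measure and at this level, the forecast of a net release of energy is not borne out. The path runs in one stage.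

The geometry of the ring bond comes next. The reactant has C9-C4 measuring 1.57 Å at the reactant end of the path, and the saddle point shows C9-C4 measuring 2.12 Å at the transition state. On this distance, the forecast of 2.05 Å for C9-C4 came out 0.07 Å too short, which counts as a hit.

By bond order is meant the Wiberg bond order in the IAO basis, by charge the IAO charge, at B3LYP-D3(BJ)/def2-SVP. The two ends of the ring bond come next. The reactant carries C9 with a charge of 0.34 e at the reactant end of the path and C4 with a charge of 0.05 e. The saddle point carries C9 with a charge of 0.32 e at the transition state and C4 with a charge of -0.01 e. The same structure has a bond order of 0.40 for C9-C4, next to a bond order of 1.30 for C9-C2. The other two bonds of the ring show a bond order of 1.30 for C8-C4 and a bond order of 1.40 for C2-C8. C9-C4 has covered 58% of the way to its product bond order. As for the position of the saddle point along the path, the blind forecast that the transition state would be early does not hold: the transition state is central.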